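A: Here is the step as drawn: `C/[N:9]=[CH:7]/[CH:4]=[CH:5]\[O:6][C:1](=O)c1ccc(Cl)cc1>>C[N:9](/[CH:7]=[CH:4]\[CH:5]=[O:6])[C:1](=O)c1ccc(Cl)cc1`. The forecaster thought of the aroyl group moving from the enol oxygen O6 to the imine nitrogen N9.

B: What can be read off the drawing alone?

A: The step drawn here, read from left to right, is a 1,5-shift of an acyl group from oxygen to nitrogen.

A: N9-C1 forms and O6-C1 breaks. Along the chain, N9-C7 drops to a single bond and C7-C4 rises to a double bond. Further along, C4-C5 drops to a single bond and C5-O6 rises to a double bond.

B: How was the nitrogen supposed to reach C1?

A: The forecaster reasoned that the chain from N9 through C7, C4 and C5 to O6, together with C1, would close a cyclic arrangement. It reasoned that the nitrogen lone pair could then reach C1 while the bond from C1 to O6 loosened. It also thought that electrons would shuttle along the conjugated path, turning the enol ester into an aldehyde and the imine into an amide.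

B: And what was the climb supposed to cost?

A: The forecaster thought that O6 should depart easily because its enol would become a carbonyl. It expected a cost all the same because the carbonyl carbon would have to pyramidalize and charge would have to separate briefly across a neutral, unassisted cyclic transition state. It expected these costs to fix the height of the barrier.

B: What shape should the saddle point have had?

A: The forecaster expected the forming and the breaking bond both to be partially made, with the forming bond the longer of the two. It expected a transition state neither especially early nor late.

B: Then let us go to the calculation, energies to begin with.

A: For all of them, the level is ωB97M-V/def2-TZVP//B3LYP-D3(BJ)/def2-SVP in the gas phase and the energies are given in free energy (low modes after Grimme, 1 atm), unless something else is named; a barrier is counted from the reactant at its lowest located minimum. The step has a -2.1 kcal/mol reaction energy in free energy (low modes after Grimme, 1 atm) between the separate, relaxed molecules of the two sides at ωB97M-V/def2-TZVP//B3LYP-D3(BJ)/def2-SVP in the gas phase.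

B: And the climb?

A: The path has a single stage, and the calculation gives it a barrier in free energy (low modes after Grimme, 1 atm) above the reactant at its lowest located minimum at ωB97M-V/def2-TZVP//B3LYP-D3(BJ)/def2-SVP in the gas phase that comes to 15.4 kcal/mol. The blind forecast of 26.0 kcal/mol for the barrier in free energy (low modes after Grimme, 1 atm) above the reactant at its lowest located minimum at ωB97M-V/def2-TZVP//B3LYP-D3(BJ)/def2-SVP in the gas phase came out 10.6 kcal/mol too high.

B: What about the geometry, starting with the nitrogen side?

A: The optimised structure has N9-C1 measuring 1.83 Å at the transition state, against N9-C1 measuring 1.43 Å at the product end of the path. The blind forecast of 1.95 Å for N9-C1 at the transition state came out 0.12 Å too long, which counts as a hit.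

B: And the oxygen side?

A: Here the computed path runs from O6-C1 measuring 1.38 Å at the reactant end of the path to O6-C1 measuring 1.54 Å at the transition state. The forecast of 1.85 Å for O6-C1 came out 0.31 Å too long.

B: Lengths are one measure. What else describes that point on the path?

A: Bond orders are Wiberg bond orders in the IAO basis and charges are IAO charges, at B3LYP-D3(BJ)/def2-SVP. The two reacting bonds stand at an N9-C1 bond order of 0.47 at the transition state and an O6-C1 bond order of 0.70.

B: And the chain that links them?

A: On the nitrogen side it carries an N9-C7 bond order of 1.66 and a C7-C4 bond order of 1.22. On the oxygen side it carries a C4-C5 bond order of 1.57 and a C5-O6 bond order of 1.24.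

B: Which charges belong here?

A: The attacking atom appears as N9 with a charge of -0.26 e at the reactant end of the path and as N9 with a charge of -0.17 e at the transition state. The carbon under attack appears as C1 with a charge of 0.53 e at the reactant end of the path and as C1 with a charge of 0.50 e at the transition state.

B: How far has the exchange come at the saddle point?

A: N9-C1 stands at 45% of its change in bond order, and O6-C1 stands at 29% of its change in bond order. The two forming and breaking bonds have made 37% of their change in bond order on average. The blind forecast that the transition state would be central does not hold: the saddle point is early.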